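`O=c1o[c:7](C(F)(F)F)[cH:6][cH:4][cH:3]1.C[C:8]#[CH:9]>>C[C:8]1=[CH:9][C@:7]2(C(F)(F)F)OC(=O)[C@H:3]1[CH:4]=[CH:6]2`

`O=c1o[c:7](C(F)(F)F)[cH:6][cH:4][cH:3]1.FC(F)(F)[C:8]#[CH:9]>>O=C1O[C@:7]2(C(F)(F)F)[CH:6]=[CH:4][C@H:3]1[C:8](C(F)(F)F)=[CH:9]2`

Each of the two reactions drawn here, read from left to right, is a Diels-Alder reaction of a 2-pyrone with an alkyne.

Start with what stays the same. In the methyl member and in the trifluoromethyl member alike, the six-membered ring is the same pyrone: a ring oxygen, a carbonyl carbon beside it, and the four ring carbons C3, C4, C6 and C7. C7 stands next to the ring oxygen and carries a trifluoromethyl group. C3 stands next to the carbonyl carbon and carries a hydrogen, as do C4 and C6. The diene runs from C3 to C7, and those two end carbons are where the new bonds go. The partner is a terminal alkyne, with C8 triple-bonded to C9, and C9 carries a hydrogen in both members. Two bonds form: C3-C8 and C7-C9. No bond is drawn as breaking. C3-C4 drops to a single bond, as does C6-C7, and C4-C6 rises to a double bond. C8-C9 is a triple bond in the alkyne and a double bond in the product.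

The one change is the group on C8: a methyl group in the methyl member, a trifluoromethyl group in the trifluoromethyl member. It stands directly on an atom that gains a bond. Each product is a bridged ring system with C3 and C7 as bridgeheads, joined by three two-atom bridges: C4-C6, C8-C9, and the carbonyl carbon with the ring oxygen.

Two barriers that lie 1.0 kcal/mol or less apart count as too close to call; the numbers compared are electronic energies in the gas phase; either member's barrier starts from the separated molecules; no structure is optimised anew for either level: the geometries are those of B3LYP-D3(BJ)/def2-SVP.

The methyl member's barrier stands at 27.0 kcal/mol and the trifluoromethyl member's at 24.4 kcal/mol at B3LYP/def2-SVP; the trifluoromethyl member's is the lower by 2.6 kcal/mol.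

The methyl member comes to a barrier of 18.1 kcal/mol at B3LYP-D3(BJ)/def2-SVP, the trifluoromethyl member to one of 15.1 kcal/mol: the trifluoromethyl member has the lower barrier, by 3.0 kcal/mol.

The change from B3LYP/def2-SVP to B3LYP-D3(BJ)/def2-SVP moves the methyl member's barrier by -8.9 kcal/mol and the trifluoromethyl member's by -9.3 kcal/mol; with its sign, as the trifluoromethyl member's barrier less the methyl member's, the gap reads -2.6 kcal/mol and then -3.0 kcal/mol: a move of 0.4 kcal/mol.

Over 533 counted pairs, made of 315 reactions of this class, a single barrier moves by a median of 9.3 kcal/mol, the gap of a pair by a median of 0.9 kcal/mol, signs left aside; eight of ten gaps stay within 2.0 kcal/mol; counted over the 329 pairs whose gap is called at B3LYP/def2-SVP: the same order at B3LYP-D3(BJ)/def2-SVP in 238, the other order in 6, too close to call in 85; this pair is among those counted.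

Turning to a further pair of the class, take the gap at B3LYP/def2-SVP as the estimate of the gap at B3LYP-D3(BJ)/def2-SVP, usually to within 2.0 kcal/mol; against a gap's 0.9 kcal/mol, a barrier's own median move is 9.3 kcal/mol: twice as much or more; these numbers are on the change of level alone, not on how true either level is.

Here the gap moves by 0.4 kcal/mol, which is within the allowance of 2.0 kcal/mol; the order of the two holds, with the trifluoromethyl member the lower at B3LYP/def2-SVP as at B3LYP-D3(BJ)/def2-SVP.

How often such an estimate holds was counted on some computed cases of the class; for further cases it may hold less often.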